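In `CCC[C:2]#[C:4][CH2:3][O:8][CH:7]=[CH2:6]>>CCC[C:2]([CH2:6][CH:7]=[O:8])=[C:4]=[CH2:3]`, the bond C6-C2 has to form and the bond O8-C3 has to break. As drawn, from left to right, this step is a propargyl Claisen-type [3,3]-sigmatropic rearrangement to an allene.

The reactant `[CH2:6]=[CH:7][O:8][CH2:3][C:4]#[C:2]CCC` is an open-chain ether, and its oxygen, O8, carries two carbon arms. On one side stands a vinyl group: C7 bears one hydrogen and is joined by a double bond to C6, a methylene end with two hydrogens. On the other side stands the methylene carbon C3, with two hydrogens, and C3 is joined to the alkyne carbon C4. C4 has no hydrogen and no group of its own. The far alkyne carbon, C2, carries a straight propyl chain, the one substituent on the reacting atoms, and none of the propyl carbons is labelled. The chain of reacting atoms runs C6, C7, O8, C3, C4, C2, so its two ends, C6 and C2, are the atoms that join. At the saddle point these reacting atoms form a ring of six atoms.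

In the same step four further bonds change their order. C7-O8 rises to a double bond, and C6-C7 drops to a single bond. C3-C4 rises to a double bond, and C4-C2 goes from a triple bond to a double bond.

What is new in the product `[CH2:3]=[C:4]=[C:2]([CH2:6][CH:7]=[O:8])CCC` is an aldehyde at C7 and an allene along C3, C4 and C2. C3 is now a methylene end, and C2 bears the propyl chain and C6, which links it to the aldehyde carbon C7.

Counted from the reactant at its lowest located minimum: electronic energies, gas phase, geometries from B3LYP-D3(BJ)/def2-SVP throughout. At B3LYP/def2-SVP this step's barrier is 31.6 kcal/mol, at B3LYP-D3(BJ)/def2-SVP 28.8 kcal/mol: a move by -2.8 kcal/mol. The class's own record, 112 steps computed alike: a median move of -2.3 kcal/mol, eight of ten from -3.9 kcal/mol to -1.1 kcal/mol: this step lies inside that span. The barrier at B3LYP/def2-SVP with the class's median added came within 1.6 kcal/mol of the barrier at B3LYP-D3(BJ)/def2-SVP in eight of ten or more of these steps: allow for as much on a next step of the class. For this step the sum is 29.3 kcal/mol and the barrier at B3LYP-D3(BJ)/def2-SVP 28.8 kcal/mol: 0.5 kcal/mol apart, within the allowance; taken as it is, the barrier at B3LYP/def2-SVP misses that at B3LYP-D3(BJ)/def2-SVP by 2.8 kcal/mol; this step is itself among the 112 steps counted.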